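`[CH:6]#[N+:5][NH-:1].CC(C)(C)O[CH:4]=[C:3](C)C`

The ring in which the bonds change holds five reacting atoms at the saddle point: N1, N5, C6, C3 and C4, all of them labelled in the step `[CH:6]#[N+:5][NH-:1].CC(C)(C)O[CH:4]=[C:3](C)C>>CC(C)(C)O[C@H:4]1[NH:1][N:5]=[CH:6][C:3]1(C)C`. The step drawn here, read from left to right, is a 1,3-dipolar cycloaddition of a nitrile imine to an alkene.

On the left stand two molecules. In `[CH:6]#[N+:5][NH-:1]`, C6 carries one hydrogen and is joined by a triple bond to N5, which bears a formal positive charge; N5 is joined to N1, which carries one hydrogen and a formal negative charge. In `C[C:3](C)=[CH:4]OC(C)(C)C`, a double bond joins C3 and C4; C3 carries two methyl groups, and C4 carries one hydrogen and the oxygen of the tert-butoxy group. Two bonds form: C6-C3 and N1-C4. C3-C4 drops to a single bond, and C6-N5 is drawn as a double bond on the right. The product `CC(C)(C)O[C@H:4]1[NH:1][N:5]=[CH:6][C:3]1(C)C` is a five-membered ring in which C3 bears both methyl groups and C4 bears the tert-butoxy group. The formal charges on N5 and N1 are absent from it.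

How high is the barrier to this ring closure, and how much does the answer depend on the level of theory? The saddle point and the minima on both sides were optimised at B3LYP-D3(BJ)/def2-SVP, the geometry's own level; PBE0-D3(BJ)/def2-TZVP and ωB97X-D/6-311+G(d,p) enter as single points on those structures. Unless the sentence names something else, read every energy as electronic energy at B3LYP-D3(BJ)/def2-SVP in the gas phase and every barrier as measured from the separated molecules. What does passing to each single-point level do to the barrier, and what value does the barrier take at each?

Going from B3LYP-D3(BJ)/def2-SVP to PBE0-D3(BJ)/def2-TZVP//B3LYP-D3(BJ)/def2-SVP, in electronic energy in the gas phase, raises the barrier, counted from the separated molecules, by 2.0 kcal/mol. For the second single-point level, going from B3LYP-D3(BJ)/def2-SVP to ωB97X-D/6-311+G(d,p)//B3LYP-D3(BJ)/def2-SVP, in electronic energy in the gas phase, raises the barrier, counted from the separated molecules, by 3.1 kcal/mol. Turning to the barriers themselves, one set of structures, the saddle point and the minima on both sides as optimised at B3LYP-D3(BJ)/def2-SVP, gives a barrier in electronic energy above the separated molecules in the gas phase of 5.6 kcal/mol at B3LYP-D3(BJ)/def2-SVP, 7.6 kcal/mol at PBE0-D3(BJ)/def2-TZVP and 8.7 kcal/mol at ωB97X-D/6-311+G(d,p).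

Now the reaction energies, in the same order of levels. The step as drawn carries a -62.5 kcal/mol reaction energy between the separate, relaxed molecules of the two sides, in electronic energy at B3LYP-D3(BJ)/def2-SVP in the gas phase. The first single-point level gives a -66.4 kcal/mol reaction energy between the separate, relaxed molecules of the two sides, in electronic energy at PBE0-D3(BJ)/def2-TZVP//B3LYP-D3(BJ)/def2-SVP in the gas phase. The second gives a -69.1 kcal/mol reaction energy between the separate, relaxed molecules of the two sides, in electronic energy at ωB97X-D/6-311+G(d,p)//B3LYP-D3(BJ)/def2-SVP in the gas phase.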